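Start at the reactant end of the path, where no bond has started to change yet, and take stock of what is there: `[CH3:6][OH:5].CCC[N:9]=[C:7](C)C>>[CH2:6]=[O:5].CCC[NH:9][CH:7](C)C`. On the left stand methanol, `CO`, and the imine `CCCN=C(C)C`. On the right stand formaldehyde, `C=O`, and the secondary amine `CCCNC(C)C`. As drawn, from left to right, this step is an uncatalysed transfer of two hydrogens from an alcohol to an imine.

Atom by atom, for my own later use. In methanol, C6 carries three hydrogens and O5, and one of those hydrogens is named H6. The other two carry no label and stay on C6 from end to end. O5 is bonded to C6 and H5 and to nothing else. In the imine, C7 and N9 share the double bond. C7 bears two methyl groups, and N9 bears the propyl chain, joined through the end carbon of that chain. None of the four molecules carries a formal charge.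

Now the bond list. Two bonds form: H6-C7 and H5-N9. Two bonds break: H6-C6 and O5-H5. Each named hydrogen therefore changes partner: H6 goes from carbon to carbon, C6 to C7, and H5 goes from oxygen to nitrogen, O5 to N9. The two hydrogens come off neighbouring atoms of methanol and end up on neighbouring atoms of the imine. Two further bonds stay in place and change order: C6-O5 rises to a double bond, and C7-N9 drops to a single bond. That makes six changes in the same step, all of them among C6, O5, C7, N9 and the two named hydrogens.

Next, what the reacting atoms bear. On the methanol side there is no carbon group at all: C6 has hydrogens and O5, and in formaldehyde it keeps the two unnamed hydrogens. On the imine side there are three carbon groups, two methyl groups on C7 and the propyl chain on N9. In the amine, C7 bears the former H6, both methyl groups and N9, and N9 bears the former H5, the propyl chain and C7. Both methyl groups and the propyl chain stay as drawn from end to end.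

Counted from the complex of the two partners, the energies are electronic, at B3LYP-D3(BJ)/def2-SVP in the gas phase; how far a bond has come is measured by the share made of its change in Wiberg bond order from end to end of the path. The barrier comes to 33.5 kcal/mol, the reaction energy to +10.0 kcal/mol. At the saddle point H6-C7 measures 1.54 Å (bond order 0.31), H5-N9 measures 1.10 Å (bond order 0.68), H6-C6 measures 1.27 Å (bond order 0.61) and O5-H5 measures 1.48 Å (bond order 0.21). There the four forming and breaking bonds have come 54% of their way on the mean; in its class, 76 steps computed alike, the median is 52% and eight of ten lie between 49% and 56%: this step lies inside that span. Up to a reaction energy of +3.8 kcal/mol, their median, these steps make up the less uphill half, with saddle points at a median of 50%; the other half at 54%: in this class the bonds have come less far at the saddle points of the less uphill steps; this step is of the more uphill half. From class to class: of the 154 classes computed alike, the third whose median reaction energies are the most downhill (-108.0 kcal/mol to -35.0 kcal/mol) has its classes' saddle points at a median of 26%, the middle third 39%, the third at the uphill end (-10.0 kcal/mol to +38.3 kcal/mol) 51%; this step's class, at +3.8 kcal/mol, is of the last third; for related steps textbooks know this direction, the more downhill the earlier the saddle point, as the Hammond postulate. Eight of ten or more of the steps of this step's class keep within 4 points of its median; allow for as much on a next step of the class; less far the less uphill that next step is.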